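`C[CH:9]=[N+:4]=[N-:3].c1coc([C:8]#[CH:1])n1`

Which bonds have to be made at C9, C8, N3 and C1, and which bonds go? The step as drawn is `C[CH:9]=[N+:4]=[N-:3].c1coc([C:8]#[CH:1])n1>>C[C@H:9]1[N:4]=[N:3][CH:1]=[C:8]1c1ncco1`. As drawn, from left to right, this step is a 1,3-dipolar cycloaddition of a diazo compound to an alkyne.

The new bonds are C9-C8 and N3-C1. No two atoms lose their connection outright. C9-N4 drops to a single bond, and C8-C1 drops to a double bond.

Two molecules stand on the left. The diazo compound `C[CH:9]=[N+:4]=[N-:3]` is a chain of C9, N4 and N3, with a plus charge on N4 and a minus charge on N3. C9 carries a methyl group and one hydrogen. The alkyne `[CH:1]#[C:8]c1ncco1` has its triple bond between C8 and C1, at the end of the molecule. C1 carries one hydrogen. C8 carries an oxazole ring, joined through the ring carbon that lies between the ring's oxygen and nitrogen.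

One molecule stands on the right, `C[C@H:9]1[N:4]=[N:3][CH:1]=[C:8]1c1ncco1`, and it carries no formal charges. Its new five-membered ring is made up of C9, N4, N3, C1 and C8. C9 has four different neighbours in the product: the methyl group, a hydrogen, N4 and C8. The drawing gives that centre one fixed configuration.

A reaction energy is the difference between the separate, relaxed molecules of the two sides; electronic energies in the gas phase are used throughout; the geometries come from B3LYP-D3(BJ)/def2-SVP and stay the same at both levels. This step's reaction energy reads -56.1 kcal/mol at B3LYP/def2-SVP and -62.4 kcal/mol at B3LYP-D3(BJ)/def2-SVP: the reaction energy shifts by -6.3 kcal/mol. In this class, with 479 steps counted, the median shift is -7.3 kcal/mol and eight of ten fall between -9.5 kcal/mol and -5.5 kcal/mol; this step is among those counted and lies inside that span. On a further step of the class, take 7.3 kcal/mol off the value at B3LYP/def2-SVP, and the result estimates that step's reaction energy at B3LYP-D3(BJ)/def2-SVP; 2.2 kcal/mol is the margin (how far that span reaches from its median); that margin is on the change of level alone. For this step the rule yields -56.1 kcal/mol less 7.3 kcal/mol, that is -63.4 kcal/mol, against -62.4 kcal/mol at B3LYP-D3(BJ)/def2-SVP, a gap of 1.0 kcal/mol, inside the margin.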